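Bonds to make and break, read off `N#CC[CH2:5][C:3](=O)[CH:2]=[N+:7]=[N-:1]>>N#CC[CH2:5][CH:2]=[C:3]=O.[N:7]#[N:1]`: C5-C2 forms, C5-C3 breaks, C2-N7 breaks. The step drawn here, read from left to right, is a Wolff rearrangement.

Left side: one molecule, `N#CC[CH2:5][C:3](=O)[CH:2]=[N+:7]=[N-:1]`, a diazo ketone. Reading along the chain from the far end, there is a cyano group, then an unlabelled methylene, then C5, a second methylene carrying two hydrogens. C5 is bonded to C3, the carbonyl carbon, and C3 has its doubly bonded oxygen and a bond to C2. C2 carries one hydrogen and a double bond to N7, and N7 has a double bond to N1, the terminal nitrogen. The three atoms C2, N7 and N1 make up the diazo group, drawn with a formal plus charge on N7 and a formal minus charge on N1, neutral overall. The reacting atoms C5, C3, C2, N7 and N1 form one connected row, with the carbonyl oxygen on C3 as the one branch. One methylene separates the cyano group from C5, and none of the cyano group's bonds appears among the changes. The carbon-oxygen bond on C3 appears in none of them either.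

What happens at C5: it exchanges C3 for C2 as its bonding partner, keeping its two hydrogens and the rest of the chain. C2 gives up N7 in the same step.

Right side: two molecules. N7 and N1 are a molecule of their own, `N#N`, uncharged, with a triple bond where the left side has a double bond. The other product, `N#CC[CH2:5][CH:2]=[C:3]=O`, is a ketene: new in it are the C5-C2 bond and a C3-C2 double bond, with C2 bearing the chain through C5 and its hydrogen, and C3 bearing the oxygen.

In this class one molecule passes through the saddle point; level, geometries and harmonic frequencies: B3LYP-D3(BJ)/def2-SVP; an ideal gas, 298.15 K, 1 atm; barriers count from the reactant at its lowest located minimum. A Gibbs free energy of activation adds to the electronic barrier the changes in zero-point energy, thermal enthalpy and, times minus the temperature, entropy. The barrier goes from 44.8 kcal/mol in electronic energy to 40.1 kcal/mol in free energy: by -4.7 kcal/mol. One molecule keeps its translation and nearly all its rotation: the entropy term alone comes to -1.8 kcal/mol. 104 reactions of the class are counted: their median correction is -4.9 kcal/mol, and four of five run from -5.6 kcal/mol to -3.6 kcal/mol; here it lies inside that range. Taking 4.9 kcal/mol off the electronic barrier of each of these reactions gave the one in free energy to within 1.3 kcal/mol in at least four cases in five: the margin to keep. What the median correction gives here, 39.9 kcal/mol, misses the computed 40.1 kcal/mol by 0.2 kcal/mol: inside the margin. With the geometries unchanged, a better level, ωB97M-V/def2-TZVP, gives this step an electronic barrier of 34.6 kcal/mol.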